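`Cl[C:4]1=[CH:2][CH:1]=[CH:3]C1.O=C1C=C(Cl)C(=O)[CH:9]=[CH:8]1`

On seeing the two structures, the forecaster thought of a ring closure in which both new bonds are made in the same step. The forecaster reasoned that the two carbons of the attacked double bond each stand beside a carbonyl group, and that the chlorine on the other double bond of that ring should pull still more density away. The pairing should therefore be a good one, and the climb was expected to stay within reach for a closure of this kind. The forecaster argued that bringing two molecules into one should cost freedom of motion, and that this would push the barrier in free energy above the electronic one. On the lengths, the forecaster reasoned that the chlorine on C4 should shrink the share of that terminus in the highest occupied orbital, so that C4-C8 would be the longer of the two new contacts and C3-C9 the shorter. The forecaster concluded that a closure expected to release much energy should have an early transition state.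

What has to be known before any of this can be tested? To begin with, who is who: partner A is `Cl[C:4]1=[CH:2][CH:1]=[CH:3]C1`, which bears C1, C2, C3 and C4, and partner B is `O=C1[CH:8]=[CH:9]C(=O)C(Cl)=C1`, which bears C8 and C9. As drawn, the five-membered ring carries its chlorine on C4, and C4 through C2 and C1 to C3 is the chain of four carbons that reacts. C4-C8 forms and C3-C9 forms. In the product C2-C1 rises to a double bond, while C4-C2, C1-C3 and C8-C9 drop to single bonds. The reacting atoms close a ring of six atoms at the saddle point, in the exo arrangement, and the path runs in one stage.

Which orbitals meet? From the frontier energies, the gap from the HOMO of partner A to the LUMO of partner B at B3LYP-D3(BJ)/def2-SVP, 2.1 eV, is smaller than the gap from the HOMO of partner B to the LUMO of partner A at B3LYP-D3(BJ)/def2-SVP, 6.8 eV. How much charge crosses between the molecules? A convention is needed for that: the charges are IAO charges and the bond orders are of Wiberg's kind, in the IAO basis, at B3LYP-D3(BJ)/def2-SVP. On that footing, partner A has given up 0.20 e of charge at the transition state.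

How long are the new contacts at the saddle point? The optimised structure has C4-C8 at 2.27 Å at the transition state. On this length, the forecast of 2.36 Å for C4-C8 is 0.09 Å longer than the calculated value and counts as a hit. The other contact is found as C3-C9 at 2.14 Å. The forecast of 2.18 Å for C3-C9 is 0.04 Å longer than the calculated value and counts as a hit. For reference, the finished bonds appear as C4-C8 at 1.59 Å at the product end of the path and C3-C9 at 1.58 Å.

A length alone says nothing about how much of a bond exists, and the bond orders have to be asked. The calculation finds C4-C8 with a bond order of 0.34 at the transition state and C3-C9 with a bond order of 0.42. Within the reacting chain it shows C2-C1 with a bond order of 1.48, beside C4-C2 with a bond order of 1.35 and C1-C3 with a bond order of 1.35. How evenly do all these changes run? The answer is a synchronicity of 0.91 at the transition state. How far along the way from reactants to product does that place the new bonds? Counted against the whole change, on average the two forming bonds stand at 41% of their change in bond order at the transition state. As to where on the path the saddle point stands, the blind forecast that the transition state would be early does not hold: the transition state is central.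

What does it cost to get there? An energy needs its convention: what follows is free energy (low modes after Grimme, 1 M) at ωB97X-D/def2-SVP on geometries from B3LYP-D3(BJ)/def2-SVP in the gas phase wherever nothing else is named, with each barrier counted from the separated molecules. Bending the two molecules into the shapes they have at the saddle point comes at a price, and the electronic distortion energy of partner B at B3LYP-D3(BJ)/def2-SVP in the gas phase, 11.2 kcal/mol, is smaller than that of partner A, 19.8 kcal/mol. Against this stands an electronic interaction energy of -24.9 kcal/mol between the two distorted partners at the transition state at B3LYP-D3(BJ)/def2-SVP in the gas phase. The outcome of that balance is a barrier of 6.0 kcal/mol in electronic energy above the separated molecules at B3LYP-D3(BJ)/def2-SVP in the gas phase. What lies at the far end? The closure ends with a reaction energy of -13.0 kcal/mol in free energy (low modes after Grimme, 1 M) between the separate, relaxed molecules of the two sides at ωB97X-D/def2-SVP//B3LYP-D3(BJ)/def2-SVP in the gas phase. The remaining question is the height of the climb in free energy, and here the computed profile has a barrier of 24.9 kcal/mol in free energy (low modes after Grimme, 1 M) above the separated molecules at ωB97X-D/def2-SVP//B3LYP-D3(BJ)/def2-SVP in the gas phase. Regarding that height, the blind forecast of 24.0 kcal/mol for the barrier in free energy (low modes after Grimme, 1 M) above the separated molecules at ωB97X-D/def2-SVP//B3LYP-D3(BJ)/def2-SVP in the gas phase lies 0.9 kcal/mol under the calculated value and counts as a hit.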